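In `c1ccc([N+:4](=[CH2:8])[O-:6])cc1` the methylene carbon C8 is doubly bonded to N4, and N4 bears O6 and a phenyl ring. In `C[C:9](C=O)=[CH2:3]` the alkene carbon C9 carries a methyl group and a formyl group, while C3 is a bare methylene end. The second member, `CC(=O)[C:9](C)=[CH2:3]`, has an acetyl group in place of the formyl group on the same atom. The acetyl group differs from the formyl group by a methyl group on its carbonyl carbon in place of a hydrogen. The reaction `c1ccc([N+:4](=[CH2:8])[O-:6])cc1.C[C:9](C=O)=[CH2:3]>>C[C@:9]1(C=O)[O:6][N:4](c2ccccc2)[CH2:8][CH2:3]1` forms C8-C3 and O6-C9, and the product carries a ring of five atoms. The group that varies stands on C9, an atom that gains a bond.

The forecaster reasoned that the formyl group would pull harder on the alkene than the acetyl group. A more strongly activated alkene should have a lower-lying empty orbital and should give a lower barrier. The forecaster argued that in the s-cis arrangement the acetyl methyl would eclipse the methyl on C9. That eclipsing should carry into the transition state of the acetyl member alone. The forecaster concluded that the formyl member would have the lower barrier by a gap arising from both effects.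

Here the level is ωB97M-V/def2-TZVP//B3LYP-D3(BJ)/def2-SVP in the gas phase, energies are told in electronic energy and a barrier is measured from the separated molecules, save where something else is named. Each member's transition state is the exo one; the endo paths are not compared here. The blind forecast that the formyl member would have the lower barrier does not hold: the barrier in electronic energy above the separated molecules at ωB97M-V/def2-TZVP//B3LYP-D3(BJ)/def2-SVP in the gas phase for the acetyl member, 5.2 kcal/mol, is lower than that for the formyl member, 7.5 kcal/mol. As to the size of the gap, the blind forecast of 2.0 kcal/mol for the gap by which the formyl member would lie below the other, both barriers taken in electronic energy above the separated molecules at ωB97M-V/def2-TZVP//B3LYP-D3(BJ)/def2-SVP in the gas phase, came out 4.3 kcal/mol too large. For the change from formyl to acetyl, the barrier in electronic energy above the separated molecules at ωB97M-V/def2-TZVP//B3LYP-D3(BJ)/def2-SVP in the gas phase of the acetyl member lies 2.3 kcal/mol below that of the formyl member.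

The bond to ask about next is O6-C9, at the atom that bears the varied group. In the calculation, O6-C9 at the transition state of the acetyl member, 2.37 Å, is shorter than that bond at the transition state of the formyl member, 2.41 Å. The two forming bonds appear as 2.09 Å for C8-C3 and 2.41 Å for O6-C9 at the transition state of the formyl member and 2.09 Å for C8-C3 and 2.37 Å for O6-C9 at the transition state of the acetyl member. Bond orders are Wiberg bond orders in the IAO basis, at B3LYP-D3(BJ)/def2-SVP. At the transition state of the formyl member, C8-C3 is further along than O6-C9, and at the transition state of the acetyl member, O6-C9 is less advanced than C8-C3. The two members are about the same in the C8-C3 distance, the mean share of their change in bond order that the two forming bonds have made and the synchronicity, all at the transition state. The transition state is early in both members. At the end of the step, the reaction energy in electronic energy between the separate, relaxed molecules of the two sides at ωB97M-V/def2-TZVP//B3LYP-D3(BJ)/def2-SVP in the gas phase for the acetyl member, -39.2 kcal/mol, is lower than that for the formyl member, -36.3 kcal/mol. Finally, the barrier in electronic energy above the separated molecules at B3LYP-D3(BJ)/def2-SVP in the gas phase for the formyl member, 0.0 kcal/mol, is higher than that for the acetyl member, -1.9 kcal/mol.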